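`C[Si](C)(C)O[C:9]1=[C:5](C#N)[C@@H:1]2O[C@H:6]1[CH:7]=[CH:3]2`

C1-C5 and C6-C9 are the two bonds that have to break in `C[Si](C)(C)O[C:9]1=[C:5](C#N)[C@@H:1]2O[C@H:6]1[CH:7]=[CH:3]2>>C[Si](C)(C)O[C:9]#[C:5]C#N.o1[cH:1][cH:3][cH:7][cH:6]1`. As drawn, from left to right, this step is a retro-Diels-Alder loss of an alkyne from a 7-oxanorbornadiene to a furan. As drawn, no pair of atoms that stands apart in the reactant is bonded in the products. The reactant is a bicycle of seven ring atoms, six carbons and one oxygen, and the oxygen is its one-atom bridge. That oxygen spans C1 and C6, which are linked on one side through C3 and C7, joined by a double bond, and on the other through C5 and C9, also joined by a double bond. C1 and C6 each carry one hydrogen and are drawn as stereocentres. C5 bears the cyano group, and C9 bears the trimethylsilyloxy group through its oxygen. Two molecules stand on the product side. One is furan, in which C1-C3 rises to a double bond, C7-C6 rises to a double bond, and C3-C7 drops to a single bond. The other is the open-chain alkyne built from C5, C9 and their two substituents, in which C9-C5 rises to a triple bond. Only the level of the energy changes: the geometries are those of B3LYP-D3(BJ)/def2-SVP; the comparison is of electronic energies in the gas phase; reaction energies are differences between the separate, relaxed molecules of the two sides. This step's reaction energy is 9.3 kcal/mol at B3LYP/def2-SVP and 18.7 kcal/mol at B3LYP-D3(BJ)/def2-SVP; that is a shift of +9.4 kcal/mol. In this class, with 242 steps counted, the median shift is +7.0 kcal/mol and eight of ten fall between +5.5 kcal/mol and +10.2 kcal/mol; among those counted, this step lies inside that span. On a further step of the class, the estimate of the reaction energy at B3LYP-D3(BJ)/def2-SVP is the value at B3LYP/def2-SVP plus 7.0 kcal/mol, with a margin of 3.2 kcal/mol, that span's farthest reach from its median; the margin is on the shift between the two levels alone, not on how accurate either level is. On this step: 9.3 kcal/mol plus 7.0 kcal/mol gives 16.3 kcal/mol, where B3LYP-D3(BJ)/def2-SVP gives 18.7 kcal/mol, a gap of 2.4 kcal/mol, inside the margin.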